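`CCC(C)(C)[C:6]#[CH:7].C[S:8][OH:5]>>CCC(C)(C)[C:6](=[CH2:7])[S@:8](C)=[O:5]`

`CC(C)(c1ccc(Br)cc1)[C:6]#[CH:7].C[S:8][OH:5]>>CC(C)(c1ccc(Br)cc1)[C:6](=[CH2:7])[S@:8](C)=[O:5]`

As drawn, from left to right, either reaction is a syn addition of a sulfenic acid to an alkyne over five centres, giving the vinyl sulfoxide.

One swap separates the two drawings: the ethyl member has an ethyl group where the 4-bromophenyl member has a 4-bromophenyl group. Each alkyne is terminal. C7 is the end carbon with its hydrogen, and C6 is the inner alkyne carbon, bonded to a quaternary carbon that bears two methyl groups and the changed group. The ethyl group is a plain two-carbon chain; the 4-bromophenyl group is a six-membered benzene ring with bromine opposite the point of attachment. Note for later: that quaternary carbon carries no label and neither makes nor breaks a bond. It stands next to C6, and the changed group stands on it, two bonds from C6 and on no reacting atom.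

The partner in both members is a sulfenic acid: a methyl group on S8, and S8 bonded to O5, which holds H5. In both members C7-H5 forms, C6-S8 forms and O5-H5 breaks, so H5 ends up on C7 and sulfur on C6. C7-C6, triple in the alkyne, is double in the product. In each product C6 carries S8 and the quaternary carbon, and C7 is a methylene end. S8 keeps its methyl group, holds O5 by a sulfur-oxygen double bond and is drawn with a defined configuration.

A gap is called only where it is larger than 1.0 kcal/mol; one set of geometries, from B3LYP-D3(BJ)/def2-SVP, serves both kinds of energy, and the harmonic frequencies come from there too; the zero of both barriers is the separated molecules; every barrier below is computed at B3LYP-D3(BJ)/def2-SVP in the gas phase; 298.15 K and 1 atm, ideal gas, are the conditions of the free energies; two freely moving molecules have become one body at the saddle point, which trades translation and rotation for vibration, and the free energy counts this trade where the electronic energy does not.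

In electronic energy, the ethyl member has a barrier of 6.5 kcal/mol and the 4-bromophenyl member one of 3.8 kcal/mol, a gap of 2.7 kcal/mol with the 4-bromophenyl member as the lower.

In free energy the barrier is 17.2 kcal/mol for the ethyl member and 16.1 kcal/mol for the 4-bromophenyl member, a gap of 1.1 kcal/mol with the 4-bromophenyl member as the lower.

With the change of the kind of energy the ethyl member's barrier moves by +10.7 kcal/mol and the 4-bromophenyl member's by +12.3 kcal/mol: the gap (the 4-bromophenyl member's barrier less the ethyl member's) goes from -2.7 kcal/mol to -1.1 kcal/mol and so moves by 1.6 kcal/mol.

With 274 pairs of 197 reactions of this class counted, the same change of the kind of energy moves a barrier by 10.3 kcal/mol in the median and a pair's gap by 0.3 kcal/mol, sizes without sign; eight of ten gaps move by 0.7 kcal/mol or less; counted over the 119 pairs whose gap is called in electronic energy: the same order in free energy in 101, the other order in none, too close to call in 18; this pair is one of those counted.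

Turning to a further pair of the class, the gap in electronic energy carries over to free energy as it is, within 0.7 kcal/mol in eight cases of ten; a single barrier is another matter: its median move, 10.3 kcal/mol, is at least twice the gap's, 0.3 kcal/mol; these numbers are on the change of the kind of energy alone, not on how true the harmonic treatment is.

For this pair the gap's move is 1.6 kcal/mol: beyond the 0.7 kcal/mol that covers eight cases of ten; the 4-bromophenyl member has the lower barrier in electronic energy and in free energy alike: the order holds.

How often such an estimate holds was counted on some computed cases of the class; for further cases it may hold less often.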